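In `CC(C)(C)[C:8]#[CH:3].C1CO[BH:7]O1>>CC(C)(C)[C:8](=[CH2:3])[B:7]1OCCO1` three bonds are at stake: C8-B7 forms, C3-H7 forms and B7-H7 breaks. C8 carries the tert-butyl group and C3 carries one hydrogen of its own. The borane is a five-membered ring with two oxygen atoms and a two-carbon bridge. H7 moves from B7 to C3, and B7 ends up on C8. The step drawn here, read from left to right, is a hydroboration of an alkyne by a free monomeric borane, boron and hydrogen adding to one side over four centres.

One saddle point lies between these structures, yet a single figure for its height tells a careful reader little until two things are known. Which kind of energy is being quoted? From which starting point is it counted?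

A convention comes first: unless something else is named, barriers are counted from the separated molecules and given in electronic energy, in the gas phase, at ωB97M-V/def2-TZVP//B3LYP-D3(BJ)/def2-SVP. On that footing the calculation finds a barrier of 33.3 kcal/mol at ωB97M-V/def2-TZVP//B3LYP-D3(BJ)/def2-SVP in the gas phase, in electronic energy, above the separated molecules.

Is that bare figure enough? The vibrations have to be brought in. With them the saddle point stands at a barrier of 33.5 kcal/mol at ωB97M-V/def2-TZVP//B3LYP-D3(BJ)/def2-SVP in the gas phase, in electronic energy with zero-point energy, above the separated molecules. What does the step of the thermal terms to enthalpy do? Next comes a barrier of 33.0 kcal/mol at ωB97M-V/def2-TZVP//B3LYP-D3(BJ)/def2-SVP in the gas phase, in enthalpy, above the separated molecules.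

The free energy of activation is the free-energy difference between the saddle point and the starting state, the quantity that enters a rate constant. For this step the calculation has a barrier of 45.3 kcal/mol at ωB97M-V/def2-TZVP//B3LYP-D3(BJ)/def2-SVP in the gas phase, in free energy (harmonic, 1 atm), above the separated molecules. Measured against the bare figure, going from electronic energy to free energy (harmonic, 1 atm) at B3LYP-D3(BJ)/def2-SVP in the gas phase raises the barrier, counted from the separated molecules, by 12.0 kcal/mol.

Does that number survive a change in how the low modes are handled? The answer is a barrier of 45.7 kcal/mol at ωB97M-V/def2-TZVP//B3LYP-D3(BJ)/def2-SVP in the gas phase, in free energy (low modes after Grimme, 1 atm), above the separated molecules. And the standard state, which has been a choice all along? The harmonic treatment now yields a barrier of 43.4 kcal/mol at ωB97M-V/def2-TZVP//B3LYP-D3(BJ)/def2-SVP in the gas phase, in free energy (harmonic, 1 M), above the separated molecules. The Grimme treatment of the low modes yields a barrier of 43.8 kcal/mol at ωB97M-V/def2-TZVP//B3LYP-D3(BJ)/def2-SVP in the gas phase, in free energy (low modes after Grimme, 1 M), above the separated molecules.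

That leaves the zero of the count. The two molecules meet in a complex at the reactant end of the path, and this minimum is a starting point of its own. From there the saddle point has a barrier of 37.9 kcal/mol at ωB97M-V/def2-TZVP//B3LYP-D3(BJ)/def2-SVP in the gas phase, in electronic energy, above the complex of the two partners. The free-energy count gives a barrier of 40.0 kcal/mol at ωB97M-V/def2-TZVP//B3LYP-D3(BJ)/def2-SVP in the gas phase, in free energy (harmonic, 1 atm), above the complex of the two partners.

How far apart do the two zeros lie for the method that made the geometries? Counted from the complex of the two partners the barrier in electronic energy at B3LYP-D3(BJ)/def2-SVP in the gas phase is 6.6 kcal/mol higher than counted from the separated molecules. Keep basis-set superposition in mind: with a double-zeta basis, partners that sit close use each other's basis functions, so the complex and the saddle point both come out a few kcal/mol too low relative to the separated molecules.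

Where does the step lead, once past the saddle point? The geometry method finds a reaction energy of -43.9 kcal/mol at B3LYP-D3(BJ)/def2-SVP in the gas phase, in electronic energy, between the minima at the two ends of the path. The path ends with a reaction energy of -42.2 kcal/mol at ωB97M-V/def2-TZVP//B3LYP-D3(BJ)/def2-SVP in the gas phase, in electronic energy, between the minima at the two ends of the path.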